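`CC(=O)/[CH:9]=[N+:4](\C)[CH2-:5].C[CH:3]=[CH2:6]`

Question: what has to happen at C9-C6, C5-C3, C6-C3 and C5-N4 in the step `CC(=O)/[CH:9]=[N+:4](\C)[CH2-:5].C[CH:3]=[CH2:6]>>CC(=O)[C@H:9]1[N:4](C)[CH2:5][C@H:3](C)[CH2:6]1`, and how high is its barrier? As drawn, from left to right, this step is a 1,3-dipolar cycloaddition of an azomethine ylide to an alkene.

Answer: C9-C6 and C5-C3 are the two bonds to be made, each joining a carbon of the ylide to a carbon of the alkene. C6-C3 drops to a single bond, and so does C9-N4. C5-N4 is drawn as a single bond on both sides of the arrow; its two atoms carry formal charges in the reactant and none in the product. No bond is drawn as breaking outright, and no atom leaves either partner.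

The ylide `[CH2-:5]/[N+:4](C)=[CH:9]/C(C)=O` has its reacting atoms at the two ends of the chain C9, N4, C5. C9 is a CH carbon that bears an acetyl group and is joined to N4 by a double bond. N4 carries a methyl group and a formal positive charge. C5 is a methylene carbon with a formal negative charge. The alkene `[CH2:6]=[CH:3]C` is propene: C3 is the CH carbon bearing the methyl group, and C6 is the terminal methylene carbon. As drawn, C9, the end of the ylide with the acetyl group, pairs with C6, and the methylene carbon C5 pairs with the methyl-bearing C3. The transition state of the step has the exo shape, with the acetyl carbonyl group s-cis to the C9-N4 double bond.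

The product `CC(=O)[C@@H:9]1[CH2:6][C@@H:3](C)[CH2:5][N:4]1C` holds a new five-membered ring of N4, C5, C3, C6 and C9, a pyrrolidine. In it N4 is a neutral tertiary amine nitrogen that keeps its methyl group, C9 bears the acetyl group and C3 the methyl group, each a stereocentre, and C6 is the ring methylene between them.

The geometries come from B3LYP-D3(BJ)/def2-SVP; the barriers, electronic energies in the gas phase, count from the complex of the two partners. From the separated molecules this step's barrier at B3LYP-D3(BJ)/def2-SVP reads 1.8 kcal/mol; they first bind to a complex 4.7 kcal/mol below them, and from that complex the barriers here are counted. Keep basis-set superposition in mind: with a double-zeta basis, partners that sit close use each other's basis functions, so the complex and the saddle point both come out a few kcal/mol too low relative to the separated molecules. From B3LYP-D3(BJ)/def2-SVP to ωB97M-V/def2-TZVP this step's barrier goes from 6.5 kcal/mol to 8.5 kcal/mol: by +2.0 kcal/mol. Over 308 steps of the class, computed alike, that change has a median of +1.5 kcal/mol; its middle eight tenths run from +0.4 kcal/mol to +2.5 kcal/mol: this step lies inside that span. A next step of this class computed alike: its barrier at B3LYP-D3(BJ)/def2-SVP plus the class's median, give or take 1.1 kcal/mol, is what to expect at ωB97M-V/def2-TZVP: it held in eight of ten or more of these steps. On this step itself 6.5 kcal/mol with the median added gives 8.0 kcal/mol, 0.5 kcal/mol from the 8.5 kcal/mol at ωB97M-V/def2-TZVP: within that allowance; taken as it is, the barrier at B3LYP-D3(BJ)/def2-SVP misses that at ωB97M-V/def2-TZVP by 2.0 kcal/mol; this step is one of the 308 steps counted.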